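`[CH3:3][OH:7].C/[N:5]=[CH:6]/CCc1ccccc1>>[CH2:3]=[O:7].C[NH:5][CH2:6]CCc1ccccc1`

`[CH3:3][OH:7].CC(C)CC/[CH:6]=[N:5]/C>>[CH2:3]=[O:7].CC(C)CC[CH2:6][NH:5]C`

The pair shown is made of two reactions of a single class: from left to right as drawn, an uncatalysed transfer of two hydrogens from an alcohol to an imine each time.

A single group separates the two reactions: where the benzyl member has a benzyl group, the isobutyl member has an isobutyl group. The benzyl group is a methylene bearing a phenyl ring; the isobutyl group is a methylene bearing a carbon with two methyl groups. On the left-hand side of each reaction stand methanol, with its carbon C3 and its oxygen O7, and an imine, whose N5 bears a methyl group and whose C6 bears one hydrogen and a carbon chain ending in the changed group. On the right-hand side of each stand formaldehyde and a secondary amine. The right-hand side has two bonds that the left-hand side lacks, H3-C6 and H7-N5. Two bonds of the left-hand side are gone, H3-C3 and O7-H7. C3-O7 rises to a double bond, and C6-N5 drops to a single bond. The changed group stands neither on an atom whose bonds change nor next to one. On the left-hand side, one methylene lies between the group and the imine carbon C6; on the right-hand side, that methylene lies between the group and C6 of the amine.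

Either member's reaction energy is a difference between the separate, relaxed molecules of the two sides: right-hand side less left-hand side; structures are not part of the comparison: reactants and products are those optimised at B3LYP-D3(BJ)/def2-SVP for both levels; neither the kind of energy nor the medium changes: each number is an electronic reaction energy in the gas phase; which member has the lower, that is the more negative, reaction energy is said only for differences above 1.0 kcal/mol.

At B3LYP/def2-SVP, -0.9 kcal/mol is computed as the reaction energy of the benzyl member, 0.3 kcal/mol as that of the isobutyl member, so that the benzyl member lies 1.2 kcal/mol lower.

The benzyl member's reaction energy at B3LYP-D3(BJ)/def2-SVP amounts to -0.9 kcal/mol, the isobutyl member's to -0.7 kcal/mol; the two differ by 0.2 kcal/mol: too close to call.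

The isobutyl member's reaction energy less the benzyl member's equals the energy of an exchange on paper, in which the isobutyl member's reaction runs forwards and the benzyl member's backwards.

Putting B3LYP-D3(BJ)/def2-SVP in place of B3LYP/def2-SVP shifts the benzyl member's reaction energy by 0.0 kcal/mol and the isobutyl member's by -1.0 kcal/mol; with its sign, the difference is +1.2 kcal/mol before and +0.2 kcal/mol after the change, 1.0 kcal/mol apart.

Within the class (166 counted pairs from 154 reactions), the median shift of a reaction energy is 0.5 kcal/mol in size, the median change of a difference 0.2 kcal/mol; eight in ten differences change by 0.6 kcal/mol or less; 115 pairs can be ranked at B3LYP/def2-SVP, and at B3LYP-D3(BJ)/def2-SVP the ranking is unchanged in 107, reversed in none and lost, as too close, in 8; this pair was itself counted.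

For a pair of the class that was not counted, the difference at B3LYP/def2-SVP is kept as the estimate at B3LYP-D3(BJ)/def2-SVP, with 0.6 kcal/mol either way covering eight cases out of ten; in 107 of the 115 ranked pairs the lower member stays the same; for a single reaction energy the median shift is 0.5 kcal/mol, two times the difference's 0.2 kcal/mol or more; the counts compare one setting with the other and give no verdict on either level.

This pair's own difference changes by 1.0 kcal/mol between the two settings, outside the rule's 0.6 kcal/mol; at B3LYP/def2-SVP the lower reaction energy belongs to the benzyl member; at B3LYP-D3(BJ)/def2-SVP the call is too close.

How often such an estimate holds was counted on some computed cases of the class; for further cases it may hold less often.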